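Let us take stock of what the forecaster could see, and what it could not. It could see the reactant `C[C@@H:6](C#N)[NH:3][CH3:4]` and the two products `C[C:6](=C=[N-])[NH:3][CH2+:4]` and `[H][H]`, and it was told which bonds change. It saw no length, no bond order and no energy. You are in the same position for the moment, so read the drawing with me. C4 is the carbon of the methyl group on N3. C6 sits on the other side of N3 and carries a methyl group, the cyano group and H6. Between reactant and product C4-H4 breaks, C6-H6 breaks and H4-H6 forms. Which atoms take part? H4, C4, N3, C6 and H6, a ring of five at the transition state. In the drawn product C4 bears a formal positive charge and the nitrogen of the former cyano group a formal negative one.

How did the forecaster get from there to its numbers? The forecaster reasoned that two strong bonds from carbon to hydrogen are given up in the five-membered arrangement. It expected losses of dihydrogen of this kind to have very high barriers. It thought that the cyano group would stabilise the negative end of the product and that the lone pair on N3 would stabilise the positive end. That push and pull should place the barrier toward the bottom of the range it had in mind. The forecaster pictured the product as a charge-separated species that should lie high above the reactant. It inferred that the transition state should therefore look like the products. The new bond between the two hydrogen atoms should then be almost made, somewhat stretched against dihydrogen itself. The forecaster thought that H4 would leave C4 like a hydride, helped by the lone pair on N3, so that C4-H4 should be considerably stretched.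

The saddle point and the energies at B97-D3/def2-mSVP are those of the data set of Grambow, Pattanaik and Green: electronic energies in the gas phase, each side as the set optimised it, the molecules of a side together as one complex. The set checked that the motion of the imaginary mode fits the bonds that change and reports no path followed down from the saddle point. Bond orders (Wiberg, IAO basis) and IAO charges are ours, at B3LYP-D3(BJ)/def2-SVP on the set's geometries, as is any energy named at that level.

Now look at the geometry. How long is the new bond at the saddle point? The optimised structure has H4-H6 at 0.91 Å at the transition state, beside H4-H6 at 0.75 Å in the products' complex. The blind forecast of 0.95 Å for H4-H6 at the transition state is 0.04 Å longer than the calculated value and counts as a hit. Next, the bond from the methyl carbon. In the calculation you find C4-H4 at 1.11 Å in the reactant and C4-H4 at 1.63 Å at the transition state. On that distance, the forecast of 1.60 Å for C4-H4 is 0.03 Å shorter than the calculated value and counts as a hit. The third bond has its own pair of pictures: C6-H6 at 1.10 Å in the reactant and C6-H6 at 1.71 Å at the transition state.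

How far has each bond come, counted in bond order? Here H4-H6 stands at 58% of its change in bond order, and C4-H4 stands at 61% of its change in bond order. For the bond at the carbon with the cyano group, C6-H6 stands at 66% of its change in bond order. Over the set, the three forming and breaking bonds have made 62% of their change in bond order on average. The bond between C4 and N3 shows a bond order of 1.28 for C4-N3. And the look of the transition state? The blind forecast that the transition state would be late holds: the transition state is late.

That leaves the energies. The products side comes with a 39.6 kcal/mol reaction energy. For the way back the data set has a reverse barrier above the products' complex that comes to 17.5 kcal/mol. How high is the forward climb? The computed answer is a barrier above the reactant that comes to 57.1 kcal/mol. The blind forecast of 88.0 kcal/mol for the barrier lies 30.9 kcal/mol over the calculated value.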